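In `CC(=O)N(C)[C@]1(C)C[C@@H:7]2[N:9]=[N:3][C@H:4]1[CH:2]=[N:6]2>>CC(=O)N(C)[C@]1(C)C[CH:7]=[N:6][CH:2]=[CH:4]1.[N:3]#[N:9]`, C4 and C7 each carry one hydrogen and stand at the two bridgeheads of the reactant. C4 is bonded to a ring carbon that bears a methyl group and an acetamide nitrogen, and that nitrogen carries a second methyl group; C7 is bonded to a ring methylene group. As drawn, from left to right, this step is a retro-Diels-Alder loss of dinitrogen from the bicyclic adduct of an azine and an alkene. The reactant `CC(=O)N(C)[C@]1(C)C[C@H:7]2[N:6]=[CH:2][C@@H:4]1[N:3]=[N:9]2` is a bicycle in which three bridges of two atoms each join C4 and C7: the first is N3 and N9 linked by a double bond, the second is C2 and N6 linked by a double bond, and the third is the methylene carbon and the substituted carbon linked by a single bond. The product side holds two molecules: the monocycle `CC(=O)N(C)[C@@]1(C)[CH:4]=[CH:2][N:6]=[CH:7]C1`, a six-membered ring with one nitrogen, and dinitrogen `[N:3]#[N:9]`. The dinitrogen consists of N3 and N9, and the ring contains N6. C4-N3 breaks, and N9-C7 breaks. N3-N9 rises to a triple bond. In the ring, C4-C2 rises to a double bond, N6-C2 drops to a single bond, and C7-N6 rises to a double bond. Each reaction energy is taken between the separate, relaxed molecules of the two sides; only the level of the energy changes: the geometries are those of B3LYP-D3(BJ)/def2-SVP; electronic energies in the gas phase are used throughout. For this step the calculation gives a reaction energy of -33.9 kcal/mol at M06-2X/def2-TZVP and of -32.1 kcal/mol at ωB97M-V/def2-TZVP, a shift of +1.8 kcal/mol. In this class, with 538 steps counted, the shift has its median at +2.1 kcal/mol; +1.8 kcal/mol to +2.5 kcal/mol holds eight of ten; this step, one of those counted, lies at the lower end of that span. For a further step of this class, the estimate of the reaction energy at ωB97M-V/def2-TZVP is the value at M06-2X/def2-TZVP plus 2.1 kcal/mol, allowing 0.4 kcal/mol, as far as that span reaches from the median; such a margin covers the move from one level to the other and says nothing of the error left at the second. On this step: -33.9 kcal/mol plus 2.1 kcal/mol gives -31.8 kcal/mol; at ωB97M-V/def2-TZVP the calculation gives -32.1 kcal/mol; 0.3 kcal/mol apart, inside the margin.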